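`C[C:2](C)=[S+:7][O-:1].CC(C)C[C:5]#[CH:9]`

Which bonds have to be made and which broken, with C2-C5 and O1-C9 as the two new ones, when you read this reaction from left to right: `C[C:2](C)=[S+:7][O-:1].CC(C)C[C:5]#[CH:9]>>CC(C)C[C:5]1=[CH:9][O:1][S:7][C:2]1(C)C`? The step drawn here, read from left to right, is a 1,3-dipolar cycloaddition of a sulfine (a thiocarbonyl oxide) to an alkyne.

Take the left side. In the sulfine, C2 carries two methyl groups and a double bond to S7, S7 carries the formal positive charge, and O1, bonded to S7, carries the formal negative charge. Its partner is a terminal alkyne, with a triple bond between C5 and C9. What sits on those two carbons? C5 bears an isobutyl group, and C9 bears one hydrogen. Now the right side: one neutral molecule, with a ring of five atoms running C2, C5, C9, O1, S7 and back to C2. What is new there? C2-C5 joins the sulfine carbon to the alkyne carbon with the isobutyl group, and O1-C9 joins the oxygen to the alkyne carbon with the hydrogen. What is gone? No pair of bonded atoms parts. You do lose one bond of C2-S7, which drops to a single bond, and one bond of C5-C9, which is a double bond on the right. The formal charges on S7 and O1 are gone as well.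

All energies are electronic energies in the gas phase; both levels are run on one set of geometries, from B3LYP-D3(BJ)/def2-SVP; by reaction energy is meant the difference between the separate, relaxed molecules of the two sides. This step's reaction energy reads -56.4 kcal/mol at B3LYP-D3(BJ)/def2-SVP and -44.9 kcal/mol at ωB97M-V/def2-TZVP; that is a shift of +11.5 kcal/mol. Within the class, over 679 counted steps, the same change of level shifts the reaction energy by +11.6 kcal/mol in the median, by +9.0 kcal/mol to +13.7 kcal/mol in eight of ten; among those counted, this step lies inside that span. For a further step of this class, the reaction energy at ωB97M-V/def2-TZVP is estimated as the one at B3LYP-D3(BJ)/def2-SVP plus 11.6 kcal/mol, usually to within 2.6 kcal/mol, that span's farthest reach from its median; what the margin covers is the shift's spread among the counted steps, not the error of either level. Worked on this step, -56.4 kcal/mol plus 11.6 kcal/mol makes -44.8 kcal/mol; the calculation at ωB97M-V/def2-TZVP has -44.9 kcal/mol, 0.1 kcal/mol away, inside the margin.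

How often such an estimate holds was counted on some computed cases of the class; for further cases it may hold less often.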